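`C[C:4](=[O:3])[C@H:2](c1ccncc1)[SiH3:1]`

Si1-O3 has to be made and Si1-C2 has to be broken in `C[C:4](=[O:3])[C@H:2](c1ccncc1)[SiH3:1]>>C/[C:4]([O:3][SiH3:1])=[CH:2]/c1ccncc1`. The step drawn here, read from left to right, is a 1,3-shift of a silyl group from carbon to oxygen.

The starting molecule is a ketone. Its carbonyl carbon, C4, carries a methyl group and is double-bonded to O3. The third neighbour of C4 is C2, a saturated carbon with four different groups on it: C4, the silyl group through Si1, one hydrogen and a pyridine ring. C2 is therefore a stereocentre, drawn with one definite handedness. The ring has six members, five carbons and one nitrogen, and C2 is joined to the ring carbon opposite that nitrogen. The silyl group is a silicon atom, Si1, with three hydrogens on it, and C2 is its one link to the rest of the molecule. O3 has a single neighbour, C4. C4 stands between C2 and O3, which are not bonded to each other. No atom carries a formal charge as drawn, on either side of the arrow.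

The ring nitrogen, the methyl group and the three hydrogens on Si1 are bystanders in the drawing: none of their bonds is among those that change. Si1-O3 forms and Si1-C2 breaks, while C2-C4 rises to a double bond and C4-O3 drops to a single bond. The product is a silyl enol ether: O3 now bears Si1 and C4, and C2, no longer a stereocentre, bears its hydrogen and the ring on the new C2-C4 double bond.

B3LYP-D3(BJ)/def2-SVP, gas phase, for energies, geometries and harmonic frequencies alike; in this class one molecule passes through the saddle point, and both barriers count from the reactant at its lowest located minimum. The energy that vibrations keep at absolute zero, the zero-point energy, differs between starting point and saddle point: that difference is added. 30.6 kcal/mol in electronic energy, 30.2 kcal/mol with zero-point energy: a correction of -0.4 kcal/mol. 135 reactions of the class are counted: their median correction is -1.0 kcal/mol, and four of five run from -1.2 kcal/mol to -0.8 kcal/mol. Taking 1.0 kcal/mol off the electronic barrier of each of these reactions gave the one with zero-point energy to within 0.2 kcal/mol in at least four cases in five: the margin to keep. For this reaction the median correction gives 29.6 kcal/mol, the computed barrier 30.2 kcal/mol: a gap of 0.6 kcal/mol, outside the margin.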